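Of the four ways in which two small molecules can close one five-membered ring here, which has the lowest barrier? Let us put both molecules on the board: `C/[N+:4]([CH2-:10])=[CH:6]/[C:7](C)=O` and `C/[CH:2]=[CH:5]/C(F)(F)F`. In the dipole, N4 carries a positive formal charge. It is double-bonded to C6, singly bonded to C10, the methylene end with the negative formal charge, and it also bears a methyl group. C6 carries the carbonyl group through C7. In the alkene, C2 and C5 share a double bond; C2 bears a methyl group and C5 bears the trifluoromethyl group.

We have two carbons on each side, and that gives us a fork. One pairing joins C6 to C2 and C10 to C5, and path 1 is drawn this way: `C/[N+:4]([CH2-:10])=[CH:6]/[C:7](C)=O.C/[CH:2]=[CH:5]/C(F)(F)F>>C[N:4]1[CH2:10][C@@H:5](C(F)(F)F)[C@H:2](C)[C@H:6]1[C:7](C)=O`. Path 2 shares this pairing. The other pairing joins C6 to C5 and C10 to C2, and path 3 is drawn this way: `C/[N+:4]([CH2-:10])=[CH:6]/[C:7](C)=O.C/[CH:2]=[CH:5]/C(F)(F)F>>C[N:4]1[CH2:10][C@@H:2](C)[C@H:5](C(F)(F)F)[C@@H:6]1[C:7](C)=O`. Path 4 shares that one. In every case two bonds form, C2-C5 and N4-C6 each drop to a single bond, and the new ring runs through N4.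

Each pairing splits once more. Path 1 gives `C[C:7](=O)[C@@H:6]1[C@@H:2](C)[C@H:5](C(F)(F)F)[CH2:10][N:4]1C` and path 2 gives `C[C:7](=O)[C@H:6]1[C@@H:2](C)[C@H:5](C(F)(F)F)[CH2:10][N:4]1C`, two drawn products that differ in configuration at C6. Path 3 gives `C[C:7](=O)[C@H:6]1[C@@H:5](C(F)(F)F)[C@H:2](C)[CH2:10][N:4]1C` and path 4 gives `C[C:7](=[O:8])[C@@H:6]1[C@@H:5](C(F)(F)F)[C@H:2](C)[CH2:10][N:4]1C`, and these again differ at C6. The transition states go by name here: endo on path 1 and path 3, exo on path 2 and path 4, with the methyl group on the alkene as the reference group. All four are s-cis at the carbonyl group on C6.

Three questions now stand open. Does the barrier answer to which alkene carbon meets C6? Does it answer to endo or exo? And at each saddle point, how far have the two new bonds come?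

For the bonds, the bond orders are of Wiberg's kind, in the IAO basis, at B3LYP-D3(BJ)/def2-SVP. We walk along path 1 to its saddle point, where C6-C2 has made 27% of its change in bond order at the transition state of path 1, and C10-C5 has made 31% of its change in bond order. On path 2, C6-C2 has made 25% of its change in bond order at the transition state of path 2, and C10-C5 has made 37% of its change in bond order. On path 3, C6-C5 has made 23% of its change in bond order at the transition state of path 3, and C10-C2 has made 35% of its change in bond order. On path 4, C6-C5 has made 21% of its change in bond order at the transition state of path 4, and C10-C2 has made 35% of its change in bond order.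

Now for the heights. All four paths set out from the same two molecules. For the energies, the setting, unless another is named: electronic energy, ωB97M-V/def2-TZVP//B3LYP-D3(BJ)/def2-SVP, the gas phase, with a barrier measured from the separated molecules. How high does each saddle point stand? The computed barriers come out, in rising order of the barrier in electronic energy above the separated molecules at ωB97M-V/def2-TZVP//B3LYP-D3(BJ)/def2-SVP in the gas phase: path 4, 1.9 kcal/mol; path 2, 3.3 kcal/mol; path 1, 5.1 kcal/mol; path 3, 7.6 kcal/mol.

We take the fork pair by pair. Path 2 and path 4 are both exo and differ in their pairing. In the calculation, path 4 is favoured over path 2, of the paths computed. Set side by side, the barrier in electronic energy above the separated molecules at ωB97M-V/def2-TZVP//B3LYP-D3(BJ)/def2-SVP in the gas phase of path 4 lies 1.4 kcal/mol below that of path 2. For the two paths that make C6-C5 and C10-C2, the barrier in electronic energy above the separated molecules at ωB97M-V/def2-TZVP//B3LYP-D3(BJ)/def2-SVP in the gas phase of path 4 lies 5.7 kcal/mol below that of path 3. With path 1 beside path 4, pairing and name both differ, and the barrier in electronic energy above the separated molecules at ωB97M-V/def2-TZVP//B3LYP-D3(BJ)/def2-SVP in the gas phase of path 1 lies 3.2 kcal/mol above that of path 4.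

What about the saddle points themselves? How evenly do the two new bonds grow at each one? In rising order of the synchronicity at the transition state: path 4, 0.76, and path 3, 0.80, and path 2, 0.81, about the same; path 1, 0.92. And where do these saddle points stand between the molecules we drew and the ring? The transition state is early in all four paths.

Last on the board come the products. The calculation has them, in rising order of the reaction energy in electronic energy between the separate, relaxed molecules of the two sides at ωB97M-V/def2-TZVP//B3LYP-D3(BJ)/def2-SVP in the gas phase: path 1, -59.6 kcal/mol; path 2, -57.2 kcal/mol, and path 4, -57.0 kcal/mol, about the same; path 3, -55.5 kcal/mol. Does the reaction energy go along with the barrier here? Among the four paths, in three of the five pairs that differ in both, the lower barrier in electronic energy above the separated molecules at ωB97M-V/def2-TZVP//B3LYP-D3(BJ)/def2-SVP in the gas phase goes with the lower reaction energy between the separate, relaxed molecules of the two sides, in the other two with the higher: the two do not go one way together; in one further pair the barrier differs though the reaction energy does not.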